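Look at the reactant, `C[C:1]1=[C:7](N)[CH:5](C)[C:3]1(N)O`, and read off what hangs on the four ring carbons. C1 carries a methyl group and is double-bonded to C7, which carries an amino group. C5 carries a methyl group and a hydrogen. C3 carries both an amino group and a hydroxy group. Now set the product beside it: `C[C:1](=[C:3](\N)O)/[C:7](N)=[CH:5]\C`. What has to happen between the two pictures? One ring bond, C3-C5, breaks. C3-C1 rises to a double bond, C7-C1 drops to a single bond, and C7-C5 rises to a double bond. So a ring of four atoms gives an open chain with two double bonds next to each other, and all four reacting atoms belong to that ring.

What would you guess from the drawing alone? A forecaster who saw only the structures reasoned that the groups on the two carbons of the breaking bond should decide the barrier. It thought that the amino and hydroxy groups on C3 would feed lone-pair density into the cleaving bond when turned outward, and that this should ease the step. It reasoned that one of these two groups would have to turn inward, which it expected to cost some of the gain. The methyl group on C5 was thought to matter little, and the amino group on C7 was expected to loosen the neighbouring ring bond further. The forecaster concluded that the barrier should come out below that of a ring without such groups. Because it thought the breaking easy, it expected the breaking bond to be only moderately stretched at the saddle point.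

How long is that bond at the saddle point? The calculation gives C3-C5 at 2.27 Å at the transition state. On this distance: the forecast of 2.10 Å for C3-C5 was 0.17 Å too short.

How far has the bonding changed there? A word on the measures: charges are IAO charges and bond orders are Wiberg bond orders in the IAO basis, at B3LYP-D3(BJ)/def2-SVP on the data set's geometries. The calculation gives a bond order of 0.40 for C3-C5 at the transition state, and C3-C5 has made 59% of its change in bond order. Around the rest of the ring it gives a bond order of 1.17 for C3-C1, a bond order of 1.45 for C7-C1 and a bond order of 1.24 for C7-C5. Which side does this picture look like? On that question: the saddle point is central. And how is the charge spread over the two carbons that part? The calculation finds C3 with a charge of 0.35 e at the transition state and C5 with a charge of -0.29 e.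

Now you can ask about energies, and a convention comes in: energies are given in electronic energy at B3LYP-D3/TZVP in the gas phase, unless something else is named, and a barrier is counted from the reactant as the data set optimised it on its own. Bond orders and charges are ours, at B3LYP-D3(BJ)/def2-SVP on the geometries of the RGD1 data set; the energies are that set's own, at B3LYP-D3/TZVP; the set assigned the saddle point to this reaction with a trained classifier, and it reports no path followed from it at a DFT level. The data set lists this step in the opposite direction: the side told here as the reactant is the one that it lists as the product, and the barrier told here is counted from the data set's own energies of the saddle point and of that side.

How high is the climb? The calculation gives a barrier of 28.0 kcal/mol in electronic energy at B3LYP-D3/TZVP in the gas phase (above the reactant as the data set optimised it on its own). On the barrier: the blind forecast of 25.0 kcal/mol for the barrier in electronic energy at B3LYP-D3/TZVP in the gas phase (above the reactant as the data set optimised it on its own) was 3.0 kcal/mol too low. How do the two sides compare? The calculation gives a -7.8 kcal/mol reaction energy in electronic energy at B3LYP-D3/TZVP in the gas phase (between the molecules of the two sides, each as the data set optimised it on its own). And the way back, closing the ring again? For that the calculation gives a reverse barrier of 35.8 kcal/mol in electronic energy at B3LYP-D3/TZVP in the gas phase (above the product as the data set optimised it on its own).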